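What can be read off the drawing before any energy is known? The bromo member runs as `Br[C:9]([CH:5]=[CH2:2])=[CH2:3].FC[CH:8]=[O:6]>>FC[C@H:8]1[CH2:2][CH:5]=[C:9](Br)[CH2:3][O:6]1`. Two bonds form, C2-C8 and C3-O6, and the product `FC[C@H:8]1[CH2:2][CH:5]=[C:9](Br)[CH2:3][O:6]1` carries a six-membered ring with one oxygen in it. Along the way C5-C9 rises to a double bond, and C2-C5, C3-C9 and C8-O6 drop to single bonds. The fluoromethyl group sits on C8, an atom that gains a new bond. The bromine sits on C9, which forms neither new bond and stands next to C3. The other member starts from `[CH2:2]=[CH:5][C:9](=[CH2:3])[Si](C)(C)C`, with trimethylsilyl in place of bromine on C9, and its aldehyde partner is again `O=CCF`.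

What might that one change do? The forecaster reasoned that the fluoromethyl group would make C8 a keener electrophile and that the diene would supply the electrons. It expected positive character to build over C5, C9 and C3. The forecaster argued that bromine would pull density out of the diene. It reasoned that the silyl group would donate density and help carry the positive character. The forecaster concluded that the trimethylsilyl member would have the lower barrier, and it guessed the size of the gap too.

What follows is electronic energy at ωB97M-V/def2-TZVP on geometries from B3LYP-D3(BJ)/def2-SVP in the gas phase, with each barrier counted from the separated molecules, wherever nothing else is named. The blind forecast that the trimethylsilyl member would have the lower barrier holds: the barrier in electronic energy above the separated molecules at ωB97M-V/def2-TZVP//B3LYP-D3(BJ)/def2-SVP in the gas phase for the trimethylsilyl member, 20.1 kcal/mol, is lower than that for the bromo member, 23.3 kcal/mol. In the calculation, the barrier in electronic energy above the separated molecules at ωB97M-V/def2-TZVP//B3LYP-D3(BJ)/def2-SVP in the gas phase of the trimethylsilyl member lies 3.2 kcal/mol below that of the bromo member. On the size of that gap, the blind forecast of 2.0 kcal/mol for the gap by which the trimethylsilyl member would lie below the other, both barriers taken in electronic energy above the separated molecules at ωB97M-V/def2-TZVP//B3LYP-D3(BJ)/def2-SVP in the gas phase, came out 1.2 kcal/mol too small, which counts as a hit.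

A sceptic now has to look at the transition states themselves. Both are endo, with the reacting atoms in a ring of six atoms. C3 stands one bond from the varied group, and C2 stands two bonds from it. Bond orders are Wiberg bond orders in the IAO basis, at B3LYP-D3(BJ)/def2-SVP. What, then, do C3-O6 and C2-C8 look like in each member? The two members are about the same in the C2-C8 distance, the C3-O6 distance, the share of its change in bond order that C2-C8 has made and the share of its change in bond order that C3-O6 has made, all at the transition state. Where on the path does each saddle point stand? Here the transition state is central in both members.

And where does each step end? For the two products, the reaction energy in electronic energy between the separate, relaxed molecules of the two sides at ωB97M-V/def2-TZVP//B3LYP-D3(BJ)/def2-SVP in the gas phase for the trimethylsilyl member, -32.2 kcal/mol, is lower than that for the bromo member, -30.9 kcal/mol. One question remains: how do the barriers read at the level of the geometries? There the barrier in electronic energy above the separated molecules at B3LYP-D3(BJ)/def2-SVP in the gas phase for the trimethylsilyl member, 13.8 kcal/mol, is lower than that for the bromo member, 17.0 kcal/mol.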